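`CC(C)(C)C1([S@@H+:4][SiH2-:7])CC1>>CC(C)(C)C1([S:4][SiH3:7])CC1`

`Clc1ccc(C2([S@@H+:4][SiH2-:7])CC2)cc1>>Clc1ccc(C2([S:4][SiH3:7])CC2)cc1`

Read from left to right, both reactions drawn here are of one class: each is a shift of a hydrogen from sulfur to silicon in the Lewis adduct of a silylene with a single thiol molecule, the second half of the insertion into the S-H bond, computed in the gas phase.

One swap separates the two structures: a tert-butyl group in the tert-butyl member, a 4-chlorophenyl group in the 4-chlorophenyl member. Everything else in the two drawings is identical. Each reactant contains a three-membered carbon ring. One carbon of that ring bears the varied group and also the sulfur, S4. S4 carries a formal positive charge and has three bonds: to that ring carbon, to H4 and to Si7. Si7 carries a formal negative charge and has two hydrogens of its own besides its bond to S4. In both members, Si7-H4 forms and S4-H4 breaks. Si7-S4 is drawn as a single line on both sides of the arrow. The varied group sits on the ring carbon next to S4, on neither S4 nor Si7. In the 4-chlorophenyl member, the chlorine stands para to the point where the benzene ring joins the three-membered ring. The products are neutral sulfides with no formal charges: S4 has two bonds, to the ring carbon and to Si7, and Si7 belongs to a silyl group with three hydrogens, H4 among them.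

One set of geometries, from B3LYP-D3(BJ)/def2-SVP, serves both kinds of energy, and the harmonic frequencies come from there too; a barrier means, for both members, the height above the reactant at its lowest located minimum; the numbers compared are barriers at B3LYP-D3(BJ)/def2-SVP in the gas phase; a gap is called only where it is larger than 1.0 kcal/mol; a free energy here means 298.15 K and an ideal gas at 1 atm for every molecule.

In electronic energy one finds a barrier of 17.5 kcal/mol for the tert-butyl member and of 15.2 kcal/mol for the 4-chlorophenyl member; the 4-chlorophenyl member's is the lower by 2.3 kcal/mol.

For the tert-butyl member the barrier in free energy is 15.2 kcal/mol, for the 4-chlorophenyl member it is 12.9 kcal/mol: the 4-chlorophenyl member has the lower barrier, by 2.3 kcal/mol.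

The tert-butyl member's barrier moves by -2.3 kcal/mol from electronic energy to free energy, the 4-chlorophenyl member's by -2.3 kcal/mol; the gap, the 4-chlorophenyl member's barrier less the tert-butyl member's, stays at -2.3 kcal/mol: unchanged to the tenth.

Across 123 counted pairs of 117 reactions in this class, barriers move by 2.3 kcal/mol in the median, gaps by 0.4 kcal/mol, each taken without its sign; in eight of ten pairs the gap moves by 0.9 kcal/mol at most; taken over the 50 pairs whose gap is called in electronic energy: the same order in free energy in 41, the other order in none, too close to call in 9; this pair is among those counted.

Should a further pair of this class come up, the gap in free energy is usually found within 0.9 kcal/mol of the gap in electronic energy; against a gap's 0.4 kcal/mol, a barrier's own median move is 2.3 kcal/mol: twice as much or more; how true the harmonic treatment is lies outside these numbers.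

This pair's gap moves by 0.0 kcal/mol, within the allowance of 0.9 kcal/mol; the pair's order holds: the 4-chlorophenyl member has the lower barrier in electronic energy and in free energy.

How often such an estimate holds was counted on some computed cases of the class; for further cases it may hold less often.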